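Seeing `Fc1c(F)c(F)c([N:1]=[N+:2]=[N-:3])c(F)c1F.O=C(C(F)(F)F)[CH:8]=[CH2:5]>>O=C(C(F)(F)F)[C@@H:8]1[N:3]=[N:2][N:1](c2c(F)c(F)c(F)c(F)c2F)[CH2:5]1`, the forecaster thought of an aryl azide adding across a terminal alkene. As drawn, from left to right, this step is a 1,3-dipolar cycloaddition of an azide to an alkene. Partner A is `[N-:3]=[N+:2]=[N:1]c1c(F)c(F)c(F)c(F)c1F`, which bears N1, N2 and N3, and partner B is `[CH2:5]=[CH:8]C(=O)C(F)(F)F`, which bears C5 and C8.

What can be read from the drawing alone? Two bonds must form, N1-C5 and N3-C8. N1 carries the pentafluorophenyl ring, C8 carries the carbonyl group with its trifluoromethyl group, and C5 is the methylene end. The product holds a ring of five atoms: N1, N2, N3, C8 and C5.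

Everything past that has to be argued. Which end of the azide should seek which carbon? The forecaster mistook the terminal nitrogen of the azide for the more nucleophilic end, which in an azide is the substituted nitrogen, here N1. It expected C5 to be the electrophilic site of the conjugated ketone. The forecaster inferred that the azide would act as the electron acceptor toward the alkene because N3 would bond to C8. It reasoned that the pentafluorophenyl group would lower the azide orbitals. The trifluoromethyl ketone should make the alkene a poor donor and a good acceptor. The forecaster concluded that the pairing would be ambiguous and that the barrier should rest on this.

And the two forming bonds? The forecaster reasoned that C5 would be the more electrophilic carbon and the less encumbered one. It guessed one length for each forming bond, with N1-C5 the shorter and N3-C8 the longer at the carbon that carries the acyl group. The forecaster pictured a step that releases energy yet demands much of its partners. It expected a central transition state.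

Three things now need numbers: the lengths at the saddle point, its position on the path, and the height of the barrier. Begin with the bond to the methylene end. The calculation places N1-C5 at 2.01 Å at the transition state. The forecast of 2.10 Å for N1-C5 is 0.09 Å longer than the calculated value and counts as a hit.

What of the bond to the carbon with the carbonyl group? The optimised structure has N3-C8 at 2.25 Å. The forecast of 2.40 Å for N3-C8 is 0.15 Å longer than the calculated value and counts as a hit.

What distance do these contacts have to cover? The finished ring carries N1-C5 at 1.47 Å at the product end of the path and N3-C8 at 1.51 Å.

A distance alone leaves open how much bonding exists at a given point, and a second measure is needed. The bond orders are of Wiberg's kind, in the IAO basis and the charges are IAO charges, at B3LYP-D3(BJ)/def2-SVP. Of the two new bonds, the saddle point has N1-C5 with a bond order of 0.41 at the transition state and N3-C8 with a bond order of 0.30. What of the bonds that the partners bring with them? At that same point stand N1-N2 with a bond order of 1.35, C5-C8 with a bond order of 1.46 and N3-N2 with a bond order of 2.16.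

Does all this happen in one sweep or in separate parts? Along the path the bonds change in one stage. How far has the change come at the saddle point? N1-C5 stands at 42% of its change in bond order at the transition state, and N3-C8 stands at 31% of its change in bond order. The two forming bonds have made 37% of their change in bond order on average. Now the position on the path. The blind forecast that the transition state would be central does not hold: the saddle point is early.

That leaves the energy, and a convention has to be fixed before any figure can mean anything. Energies are given in electronic energy at ωB97M-V/def2-TZVP//B3LYP-D3(BJ)/def2-SVP in the gas phase and a barrier is counted from the complex of the two partners, unless something else is named. What does the whole step deliver? Between its ends the calculation has a reaction energy that comes to -19.5 kcal/mol in electronic energy between the minima at the two ends of the path at ωB97M-V/def2-TZVP//B3LYP-D3(BJ)/def2-SVP in the gas phase.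

What does it cost to bring each partner into its shape at the saddle point, and what is paid back? The electronic distortion energy of partner B at B3LYP-D3(BJ)/def2-SVP in the gas phase, 6.4 kcal/mol, is smaller than that of partner A, 18.9 kcal/mol. The 18.9 kcal/mol of electronic energy to distort partner A, the 6.4 kcal/mol of electronic energy to distort partner B and the electronic interaction energy of -17.5 kcal/mol between them add up to the barrier of 7.8 kcal/mol in electronic energy above the separated molecules at B3LYP-D3(BJ)/def2-SVP in the gas phase.

One question remains, the climb from the pair as it first lies together. The step itself carries a 19.3 kcal/mol barrier in electronic energy above the complex of the two partners at ωB97M-V/def2-TZVP//B3LYP-D3(BJ)/def2-SVP in the gas phase. The blind forecast of 18.5 kcal/mol for the barrier in electronic energy above the complex of the two partners at ωB97M-V/def2-TZVP//B3LYP-D3(BJ)/def2-SVP in the gas phase lies 0.8 kcal/mol under the calculated value and counts as a hit.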